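On seeing `C[C:9](O)([C:5](N)=O)/[C:6](N)=[N:2]/N` beside `C/[C:9](O)=[C:6](/N)[N:2](N)[C:5](N)=O`, the forecaster thought of an acyl migration from carbon to nitrogen. The drawn structures say what has to happen. The carbamoyl carbon C5 sits on the quaternary carbon C9, which also bears a methyl group and a hydroxyl group. In the product C5 sits on N2. N2-C5 forms and C5-C9 breaks, while C6-C9 rises to a double bond and N2-C6 drops to a single bond. The reacting atoms C9, C6, N2 and C5 make a ring of four atoms at the transition state.

What would make such a shift possible? The forecaster reasoned that the lone pair on N2 could attack the carbonyl carbon C5. It thought that the amino groups on C6 and on N2 would push electron density toward the attacking nitrogen. The oxygen on C5 was expected to steady the tetrahedral character that would develop there. The forecaster argued that the hydroxyl group on C9 should help C5 to leave by donating into the new double bond.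

What would make it costly? The forecaster judged that a four-centre arrangement should be expensive in the gas phase, and it reasoned that breaking a carbon-carbon single bond across a short bite would add to the price. A high barrier was therefore expected.

How would the saddle point look? The forecaster pictured the new bond to nitrogen as still long and the carbon-carbon bond as stretched to a midway point. From this it concluded that the transition state would be central.

Now to the optimised saddle point, beginning with the new bond. The geometry has an N2-C5 distance of 1.49 Å at the transition state, and the product end of the path has an N2-C5 distance of 1.40 Å at the product end of the path. On this distance, the blind forecast of 1.90 Å for N2-C5 at the transition state is 0.41 Å longer than the calculated value.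

The bond that is given up comes next. The path starts with a C5-C9 distance of 1.56 Å at the reactant end of the path, and the saddle point shows a C5-C9 distance of 2.03 Å at the transition state. The forecast of 2.02 Å for C5-C9 is 0.01 Å shorter than the calculated value and counts as a hit.

Which of the two moves in the imaginary mode? The saddle point carries a single imaginary frequency of 357i cm-1. Within that motion, C5-C9 makes up 97% of the stretching of the two forming and breaking bonds in the imaginary mode.

How far have the bonds come? A convention is needed for this: charges are IAO charges and bond orders are Wiberg bond orders in the IAO basis, at B3LYP-D3(BJ)/def2-SVP. The analysis finds N2-C5 with a bond order of 0.86 at the transition state and C5-C9 with a bond order of 0.39. On that scale, N2-C5 has covered 79% of the way to its product bond order, and C5-C9 has covered 58% of the way to its product bond order. Over both bonds, on average the two forming and breaking bonds stand at 68% of their change in bond order. As for where the saddle point lies along the path, the blind forecast that the transition state would be central does not hold: the saddle point is late.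

How high is the climb? The convention for energies: unless something else is named, an energy here is an electronic energy at ωB97M-V/def2-TZVP on geometries from B3LYP-D3(BJ)/def2-SVP in the gas phase, and a barrier is counted from the minimum at the reactant end of the path. The two ends of the path are linked by a reaction energy in electronic energy between the minima at the two ends of the path at ωB97M-V/def2-TZVP//B3LYP-D3(BJ)/def2-SVP in the gas phase that comes to 2.4 kcal/mol. The migration of C5 faces a 53.6 kcal/mol barrier in electronic energy above the minimum at the reactant end of the path at ωB97M-V/def2-TZVP//B3LYP-D3(BJ)/def2-SVP in the gas phase. For this height, the blind forecast of 38.0 kcal/mol for the barrier in electronic energy above the minimum at the reactant end of the path at ωB97M-V/def2-TZVP//B3LYP-D3(BJ)/def2-SVP in the gas phase lies 15.6 kcal/mol under the calculated value.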